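What sits around the carbonyl of `CCC(=O)[C:6]1=[CH:9][CH2:3][C:5](=[O:7])[C@H:2]1C`? The ring has five atoms. C5 carries O7 as a ketone. On one side of C5 stands C3, a plain methylene. On the other side stands C2, which bears a methyl group and one hydrogen and is a stereocentre. C2 is joined to C6, and C6 carries the propanoyl group, a ketone outside the ring. C6 and C9 share the ring double bond, and C9 links back to C3.

Which bonds have to change? The drawn reaction is `CCC(=O)[C:6]1=[CH:9][CH2:3][C:5](=[O:7])[C@H:2]1C>>CCC(=O)/[C:6]([CH:9]=[CH2:3])=[CH:2]/C.[C-:5]#[O+:7]`. C3-C5 breaks and C2-C5 breaks, and C5 leaves with O7 as carbon monoxide. The ring is gone from the product. C3-C9 rises to a double bond, C6-C2 rises to a double bond, C5-O7 rises to a triple bond, and C9-C6 drops to a single bond. What remains is a diene carrying the propanoyl group on C6.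

Where do the two paths part? Both break the same two bonds, and both lose carbon monoxide. They differ in the geometry of the new C6-C2 double bond. The E-alkene path runs from `CCC(=O)[C:6]1=[CH:9][CH2:3][C:5](=[O:7])[C@H:2]1C` to `[CH2:3]=[CH:9]/[C:6](=[CH:2]\C)C(=O)CC`. Either enantiomer can take either path, but the Z-alkene path is drawn from the mirror image of that reactant, `CCC(=O)C1=CCC(=O)[C@@H]1C`, and ends at `C=C/C(=C/C)C(=O)CC`. Its reaction as drawn is `CCC(=O)[C:6]1=[CH:9][CH2:3][C:5](=[O:7])[C@@H:2]1C>>CCC(=O)/[C:6]([CH:9]=[CH2:3])=[CH:2]\C.[C-:5]#[O+:7]`. In the E-alkene the methyl group stands cis to C9, and in the Z-alkene it stands cis to the propanoyl group.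

What should the methyl group do to the two paths? From the structures one would expect C2 and C3 to rotate as the ring opens. The forecaster reasoned that the methyl on C2 would swing inward on the E-alkene path and outward on the Z-alkene path. An inward methyl would be pushed toward the hydrogens on C3 across the opening ring. An outward methyl would sit near the propanoyl group on C6, and that group should be free to twist about its bond to C6. The forecaster judged that this contact would be the milder one. The inward path should carry an extra cost, and the cost of the methyl beside the propanoyl group should offset that only in part. What remains should be the gap between the two barriers. The forecaster expected that the Z-alkene path would have the lower barrier.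

Unless something else is named, an energy here is an electronic energy at ωB97M-V/def2-TZVP on geometries from B3LYP-D3(BJ)/def2-SVP in the gas phase, and a barrier is counted from the reactant at its lowest located minimum. Now the order of the two paths: the blind forecast that the Z-alkene path would have the lower barrier holds: the barrier in electronic energy above the reactant at its lowest located minimum at ωB97M-V/def2-TZVP//B3LYP-D3(BJ)/def2-SVP in the gas phase on the E-alkene path, 57.2 kcal/mol, is higher than that on the Z-alkene path, 55.1 kcal/mol. The blind forecast of 2.0 kcal/mol for the gap by which the Z-alkene path would lie below the other, both barriers taken in electronic energy above the reactant at its lowest located minimum at ωB97M-V/def2-TZVP//B3LYP-D3(BJ)/def2-SVP in the gas phase, came out 0.1 kcal/mol too small, which counts as a hit.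

What do the two saddle points look like along the bonds to C5? By bond order is meant the Wiberg bond order in the IAO basis, at B3LYP-D3(BJ)/def2-SVP. The calculation places C3-C5 at 2.22 Å and C2-C5 at 2.05 Å at the Z-alkene transition state. The optimised structure on the other path has C3-C5 at 2.55 Å and C2-C5 at 1.86 Å at the E-alkene transition state. The transition state is central in both paths.

How do the two barriers stand against each other? The Z-alkene path is favoured over the E-alkene path, of the paths computed. In figures, the barrier in electronic energy above the reactant at its lowest located minimum at ωB97M-V/def2-TZVP//B3LYP-D3(BJ)/def2-SVP in the gas phase of the E-alkene path lies 2.1 kcal/mol above that of the Z-alkene path. The barrier in electronic energy above the reactant at its lowest located minimum at B3LYP-D3(BJ)/def2-SVP in the gas phase on the E-alkene path, 54.4 kcal/mol, is higher than that on the Z-alkene path, 52.4 kcal/mol. The reaction energies come next. The reaction energy in electronic energy between the separate, relaxed molecules of the two sides at ωB97M-V/def2-TZVP//B3LYP-D3(BJ)/def2-SVP in the gas phase on the Z-alkene path, 28.9 kcal/mol, is higher than that on the E-alkene path, 27.3 kcal/mol.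

Where do the two transition states part? Take C3-C5: the share of its change in bond order that C3-C5 has made at the E-alkene transition state, 77%, is larger than that at the Z-alkene transition state, 65%. Now C2-C5: the share of its change in bond order that C2-C5 has made at the E-alkene transition state, 42%, is smaller than that at the Z-alkene transition state, 54%. Within the E-alkene structure, C3-C5 is further along than C2-C5 at the E-alkene transition state.

Does the C3-C5 distance at the transition state go along with the barrier in this pair?

In this pair the lower barrier in electronic energy above the reactant at its lowest located minimum at ωB97M-V/def2-TZVP//B3LYP-D3(BJ)/def2-SVP in the gas phase goes with the shorter C3-C5 distance at the transition state.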